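Let us start at the reactant end, with every bond still as drawn. On the board we have `Fc1ccccc1[C:5]([CH2:8][O:2][CH:1]=[CH2:3])=[CH2:9]`. Reading along the chain, the vinyl group C3 and C1 hangs on O2, O2 is bonded to the methylene C8, C8 is bonded to C5, and C5 carries both the fluorophenyl ring and the terminal methylene C9. The product we are heading for is `Fc1ccccc1[C:5](=[CH2:8])[CH2:9][CH2:3][CH:1]=[O:2]`, an aldehyde.

Comparing the two drawings gives us the bookkeeping. C3-C9 forms. O2-C8 breaks. C1-O2 rises to a double bond, and so does C8-C5. C3-C1 drops to a single bond, and C5-C9 does the same. Six atoms take part, C3, C1, O2, C8, C5 and C9, and in the calculation the reacting atoms form a ring of six atoms at the transition state, in a boat shape.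

What do we want to know as we walk along? Does the path have a stop on the way? Where in the stretch of bond changes does the top of the climb lie? How do the new carbon-carbon bond and the departing carbon-oxygen bond stand against each other at that top? And how high is the top?

Two conventions go on the board now. For the bonds, by bond order is meant the Wiberg bond order in the IAO basis, by charge the IAO charge. For the heights, energies are given in electronic energy at B3LYP-D3(BJ)/def2-SVP in the gas phase, unless something else is named, and a barrier is counted from the minimum at the reactant end of the path.

On the matter of a stop, the path runs in one stage.

Now we follow the six atoms to the summit and look at two distances, the gap between the methylene ends C3 and C9 and the link from O2 to C8. As for the place of the summit, the transition state comes at 42% of the stretch of the path in which the bonds change. The computed geometry there is this one: 42% into the stretch of the path in which the bonds change, the electronic energy at B3LYP-D3(BJ)/def2-SVP in the gas phase stands at 28.8 kcal/mol above the minimum at the reactant end of the path; C3-C9 is 2.38 Å long (bond order 0.31), O2-C8 is 1.94 Å long (0.42). With both bonds in view, at the transition state, C3-C9 is less advanced than O2-C8. We can also ask each bond for its own midpoint. On the breaking side, O2-C8 is half changed at 38% of the stretch of the path in which the bonds change, and on the forming side, C3-C9 is half changed at 55% of that stretch. Weighing all six changes, judged by how far the bond changes have come, the transition state is central.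

The height of the summit comes next. The path itself shows a barrier of 28.8 kcal/mol in electronic energy above the minimum at the reactant end of the path at B3LYP-D3(BJ)/def2-SVP in the gas phase. A single-point energy on the same geometries yields a barrier of 34.0 kcal/mol in electronic energy above the minimum at the reactant end of the path at ωB97M-V/def2-TZVP//B3LYP-D3(BJ)/def2-SVP in the gas phase.

What remains is the far side. There we look at the same two contacts once again, and at where the energy stands against our starting minimum. Close to the product end of the stretch, 97% into the stretch of the path in which the bonds change, the electronic energy at B3LYP-D3(BJ)/def2-SVP in the gas phase stands at 0.9 kcal/mol below the minimum at the reactant end of the path; C3-C9 is 1.67 Å long (bond order 0.91), O2-C8 is 2.42 Å long (0.03).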